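`[RhH:1]<-1(<-[CH:4](Cc2c(C(OC)=O)[n+](c3c([n+]2[O-])cc(C)c(c3)C)[O-])=[CH2:3]1)(<-[C-]#[O+])(<-[P](C(C)C)(C(C)C)C(C)C)<-[C-]#[O+]`

What stays the same on both sides of the step is the fused ring pair, with its ring nitrogen oxides, methyl ester and ring methyl groups, and the methylene that ties it to C4. The step reads as follows.

`[RhH:1]<-1(<-[CH:4](Cc2c(C(OC)=O)[n+](c3c([n+]2[O-])cc(C)c(c3)C)[O-])=[CH2:3]1)(<-[C-]#[O+])(<-[P](C(C)C)(C(C)C)C(C)C)<-[C-]#[O+]>>[Rh:1]([C@@H:4]([CH3:3])Cc1c([n+](c2c(cc(c(C)c2)C)[n+]1[O-])[O-])C(=O)OC)(<-[P](C(C)C)(C(C)C)C(C)C)(<-[C-]#[O+])<-[C-]#[O+]`

The step is a hydride shift from rhodium to the end carbon of a bound alkene. In the drawing C3-H1 forms while Rh1-H1 and Rh1-C3 break. A neural network potential named OrbMol v2 provided both geometries and energies. The ligands of Rh1 at the start include triisopropylphosphine and two carbon monoxide ligands, and the hydride H1 and the side-on alkene C3-C4 complete the set. At the start the alkene lies across the line from Rh1 to H1, so its turn is part of the climb.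

The forecast came first, from the drawing, the kind of step and a note on the starting form, with no number in sight. The forecaster counted a saturated rhodium hydride going to an unsaturated branched alkyl, and weighed the new carbon-hydrogen bond against the lost rhodium-hydrogen bond and the lost side-on alkene hold. It reasoned that the carbonyls withdrew electron density, leaving the alkene held only moderately and the hydride fairly mobile, and it folded the turning of the alkene into the barrier. Delivery of hydrogen to terminal C3 left rhodium on substituted C4 beside the heterocyclic methylene arm, and the forecaster judged that crowding against the large phosphine pushed up both the saddle point and the product, giving a moderate barrier. It allowed the product some rescue from a contact at the vacant site or a weak contact from a ring oxide oxygen, yet held that unsaturation and branched crowding offset most of the bond gain, leaving the step roughly thermoneutral and slightly uphill. Finally it took the saddle point to be early and reactant-like, with Rh1-H1 stretched only a little and C3-H1 still long.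

The calculation then gave its own answer. OrbMol v2 was fitted to ωB97M-V/def2-TZVPD, and a small network trained at that level on like steps corrected the electronic energies. Electronic energies contain no zero-point energy, and a hydrogen moves in this step. Barriers start from the starting minimum, as gas-phase electronic energy. The climb tops out at a saddle point 14.7 kcal/mol above the start. The path started from one starting conformer. The guess for the barrier, 13.0 kcal/mol, was 1.7 kcal/mol too low. The step ends 8.5 kcal/mol below its start, with a return barrier of 23.2 kcal/mol behind it. The guess of 2.0 kcal/mol for end minus start came out 10.5 kcal/mol too high.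

The geometry completes the answer. Rh1-H1 goes from 1.56 Å at the outset to 1.63 Å at the top. On Rh1-H1 at the saddle point the forecaster gave 1.64 Å, which is 0.01 Å too long. C3-H1 is 1.56 Å at the top and 1.09 Å at the finish. On C3-H1 at the transition state the forecaster said 1.72 Å, which is 0.16 Å too long. At the top Rh1-C3 is 2.23 Å, and Rh1-C4 is 2.14 Å at the top. C4-C3 measures 1.43 Å at the top, against 1.40 Å at the outset and 1.53 Å at the finish. The angle C4-Rh1-H1 measures 76° at the top, and at the top the angle Rh1-H1-C3 comes to 89°. One arrangement of the ligands was computed.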